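On seeing the two structures, the forecaster thought of a three-atom dipole and a carbon-carbon double bond. They stand here as drawn: `CC(C)/[CH:9]=[S+:1]/[O-:4].FC(F)(F)C(F)(F)[CH:2]=[CH2:5]>>CC(C)[C@H:9]1[S:1][O:4][C@@H:2](C(F)(F)C(F)(F)F)[CH2:5]1`. As drawn, from left to right, this step is a 1,3-dipolar cycloaddition of a sulfine (a thiocarbonyl oxide) to an alkene. Partner A is `CC(C)/[CH:9]=[S+:1]/[O-:4]`, which bears S1, O4 and C9, and partner B is `[CH2:5]=[CH:2]C(F)(F)C(F)(F)F`, which bears C2 and C5. C9 bears an isopropyl group, C2 bears a perfluoroethyl group and C5 is the methylene end. Two new bonds are to form, C9-C5 and O4-C2, and the product is a ring of five atoms with sulfur and oxygen as neighbours.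

How high should the barrier be? The forecaster judged partner A to be only a modest dipole. It reasoned that partner B had no strongly complementary acceptor group conjugated to its double bond, so the electronic barrier should be moderate. Joining two molecules should add an entropic penalty at room temperature. The forecaster combined these two thoughts into its estimate of the barrier in free energy.

What should the transition state look like? The forecaster reasoned that the perfluoroethyl group would pull density from C2 and leave the terminal C5 as the easier carbon to attack. It reasoned that C9 would carry the larger occupied orbital coefficient. The forecaster expected C9-C5 to be the more developed new bond at the transition state. O4-C2 should trail it at the substituted carbon. The forecaster pictured a central transition state on the path as a whole.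

What connects the two sides of the reaction? The calculation locates a transition state with a single imaginary frequency of 390i cm-1. C9-C5 makes up 62% of the stretching of the two forming bonds in the imaginary mode, and O4-C2 makes up 38% of the stretching of the two forming bonds in the imaginary mode. Along the path the bonds change in one stage.

How long are the new contacts at that point? The optimised structure has a C9-C5 distance of 2.20 Å at the transition state. The forecast of 2.20 Å for C9-C5 is exactly the calculated value and counts as a hit. The oxygen-carbon contact measures an O4-C2 distance of 2.19 Å. The forecast of 2.50 Å for O4-C2 is 0.31 Å longer than the calculated value. In the finished ring the structure has a C9-C5 distance of 1.55 Å at the product end of the path and an O4-C2 distance of 1.41 Å.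

How far have the bonds come? Bond orders are Wiberg bond orders in the IAO basis and charges are IAO charges, at B3LYP-D3(BJ)/def2-SVP. The saddle point carries a C9-C5 bond order of 0.39 at the transition state and an O4-C2 bond order of 0.29. Among the bonds present from the start, it has a C9-S1 bond order of 1.33, a C5-C2 bond order of 1.54 and an S1-O4 bond order of 1.16. C9-C5 has covered 39% of the way to its product bond order, and O4-C2 has covered 29% of the way to its product bond order. On average the two forming bonds stand at 34% of their change in bond order. The blind forecast that the transition state would be central does not hold: this is an early transition state.

Now the energy of all this. Barriers are counted from the separated molecules; unless something else is named they are given in free energy (harmonic, 1 atm), in the gas phase, at ωB97M-V/def2-TZVP//B3LYP-D3(BJ)/def2-SVP. The electronic account of the saddle point comes in three terms: the 14.1 kcal/mol of electronic energy to distort partner A, the 10.1 kcal/mol of electronic energy to distort partner B and the electronic interaction energy of -15.9 kcal/mol between them add up to the barrier of 8.3 kcal/mol in electronic energy above the separated molecules at B3LYP-D3(BJ)/def2-SVP in the gas phase. For the whole step, the calculation gives a reaction energy in free energy (harmonic, 1 atm) between the separate, relaxed molecules of the two sides at ωB97M-V/def2-TZVP//B3LYP-D3(BJ)/def2-SVP in the gas phase that comes to -17.3 kcal/mol.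

How high is the climb in free energy? With the saddle point and the minima on both sides kept as optimised at B3LYP-D3(BJ)/def2-SVP, the barrier in free energy (harmonic, 1 atm) above the separated molecules in the gas phase comes to 23.3 kcal/mol at B3LYP-D3(BJ)/def2-SVP, 34.1 kcal/mol at B3LYP-D3(BJ)/def2-TZVP, 35.7 kcal/mol at M06-2X/def2-TZVP, 29.0 kcal/mol at ωB97X-D/def2-SVP and 35.8 kcal/mol at ωB97M-V/def2-TZVP. The blind forecast of 29.0 kcal/mol for the barrier in free energy (harmonic, 1 atm) above the separated molecules at ωB97M-V/def2-TZVP//B3LYP-D3(BJ)/def2-SVP in the gas phase lies 6.8 kcal/mol under the calculated value.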